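In `[CH3:1][OH:7].C[C:3](C)=[N:8]c1cccnc1>>[CH2:1]=[O:7].C[CH:3](C)[NH:8]c1cccnc1`, the bonds to be made are H1-C3 and H7-N8, and the bonds to be broken are H1-C1 and O7-H7. The step drawn here, read from left to right, is an uncatalysed transfer of two hydrogens from an alcohol to an imine. The alcohol is methanol, `[CH3:1][OH:7]`: C1 carries three hydrogens, one of them H1, and is joined to O7, which carries H7. The imine, `C[C:3](C)=[N:8]c1cccnc1`, has a double bond between C3 and N8. Two methyl groups stand on C3, and N8 bears a pyridine ring, a six-membered ring with one nitrogen, attached through the ring carbon meta to that nitrogen. H1 passes from C1 to C3, and H7 passes from O7 to N8, one hydrogen to each end of the imine double bond. C1-O7 rises to a double bond. The product on that side is formaldehyde, `[CH2:1]=[O:7]`, with two hydrogens on C1. C3-N8 drops to a single bond. The other product is the amine `C[CH:3](C)[NH:8]c1cccnc1`, in which C3 carries the former H1 and the two methyl groups, and N8 carries the former H7 and the pyridine ring. All barriers rest on electronic energies from B3LYP-D3(BJ)/def2-SVP; as its zero a barrier has the separated molecules; the structures are the gas-phase ones throughout, and a solvent model is laid on them in single-point calculations. For this step a barrier of 19.2 kcal/mol in the gas phase stands beside one of 21.1 kcal/mol in a conductor-like polarizable continuum model of acetonitrile, a shift of +1.9 kcal/mol with the change of medium. Taking the 167 counted steps of the class together, the shifts centre on a median of +1.3 kcal/mol, with eight of ten inside +0.6 kcal/mol to +1.9 kcal/mol; this step, itself counted, lies at the upper edge of that span. Turning to a further step of this class, add 1.3 kcal/mol to its barrier in the gas phase to estimate the one in the conductor-like model of acetonitrile, the margin being 0.7 kcal/mol, the span's greatest distance from the median; what the margin covers is the shift's spread among the counted steps, not a model's error; at 0.7 kcal/mol the margin is over half of the median's 1.3 kcal/mol: the rule says which way the barrier shifts rather than how far. On the present step 19.2 kcal/mol plus 1.3 kcal/mol comes out at 20.5 kcal/mol; the barrier computed in the conductor-like model of acetonitrile is 21.1 kcal/mol, and that leaves 0.6 kcal/mol, inside the margin; the barrier in the gas phase, left as it is, lies 1.9 kcal/mol from the value computed in the conductor-like model of acetonitrile. B3LYP-D3(BJ)/def2-SVP puts this step's gas-phase barrier too low: on the same geometries ωB97M-V/def2-TZVP gives 30.6 kcal/mol.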